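Six atoms make up the ring in which the bonds change at the saddle point of `CCOC(=O)[CH2:6][C@@H:3](CC)[O:8][C:4](SC)=[S:9]>>CCOC(=O)/[CH:6]=[CH:3]/CC.CS[C:4](=[O:8])[SH:9]`: H6, C6, C3, O8, C4 and S9. As drawn, from left to right, this step is a Chugaev elimination. Read off the two sides, H6 leaves C6 and ends on S9, so the H6-S9 bond forms, while the H6-C6 bond and the C3-O8 bond break. The drawing also shows C6-C3 rising to a double bond, O8-C4 rising to a double bond and C4-S9 dropping to a single bond.

All of this comes from the drawing, and a drawing carries no energy. What has to be known is the height of that saddle point, and a height means nothing until its level is named. The saddle point and the minima on both sides were optimised at B3LYP-D3(BJ)/def2-SVP, and every other level here is a single point on those geometries. Three questions stay open. How high is the barrier? What is the reaction energy? How far do the values differ from level to level?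

Here the level is B3LYP-D3(BJ)/def2-SVP in the gas phase, energies are told in electronic energy and a barrier is measured from the reactant at its lowest located minimum, save where something else is named. For the height of the saddle point, the calculation finds a barrier that comes to 34.3 kcal/mol above the reactant at its lowest located minimum, in electronic energy at B3LYP-D3(BJ)/def2-SVP in the gas phase. Between the two sides stands a 16.0 kcal/mol reaction energy between the separate, relaxed molecules of the two sides, in electronic energy at B3LYP-D3(BJ)/def2-SVP in the gas phase.

Do those figures belong to the step alone, or also to the level? The test is to keep every geometry and change the level of the energy. Take B3LYP/def2-SVP. This single point returns a barrier that comes to 33.7 kcal/mol above the reactant at its lowest located minimum, in electronic energy at B3LYP/def2-SVP//B3LYP-D3(BJ)/def2-SVP in the gas phase. For the two sides it yields a 5.9 kcal/mol reaction energy between the separate, relaxed molecules of the two sides, in electronic energy at B3LYP/def2-SVP//B3LYP-D3(BJ)/def2-SVP in the gas phase. And the shift against the geometry's own level? In electronic energy in the gas phase, the change from B3LYP-D3(BJ)/def2-SVP to B3LYP/def2-SVP//B3LYP-D3(BJ)/def2-SVP moves the barrier, counted from the reactant at its lowest located minimum, by 0.6 kcal/mol: the two values count as about the same.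

The basis set is the next thing to question. Turn to B3LYP/6-31G(d). Here the saddle point comes out with a barrier that comes to 34.8 kcal/mol above the reactant at its lowest located minimum, in electronic energy at B3LYP/6-31G(d)//B3LYP-D3(BJ)/def2-SVP in the gas phase. The two sides are separated by an 8.0 kcal/mol reaction energy between the separate, relaxed molecules of the two sides, in electronic energy at B3LYP/6-31G(d)//B3LYP-D3(BJ)/def2-SVP in the gas phase. What is the shift this time? In electronic energy in the gas phase, the change from B3LYP-D3(BJ)/def2-SVP to B3LYP/6-31G(d)//B3LYP-D3(BJ)/def2-SVP moves the barrier, counted from the reactant at its lowest located minimum, by 0.5 kcal/mol: the two values count as about the same.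

A careful reader also asks about a second functional, and two levels carry it. Begin with M06-2X/6-31G(d). The same geometries now give a barrier that comes to 43.2 kcal/mol above the reactant at its lowest located minimum, in electronic energy at M06-2X/6-31G(d)//B3LYP-D3(BJ)/def2-SVP in the gas phase. Across the reaction comes a 20.7 kcal/mol reaction energy between the separate, relaxed molecules of the two sides, in electronic energy at M06-2X/6-31G(d)//B3LYP-D3(BJ)/def2-SVP in the gas phase. How large is the shift? In electronic energy in the gas phase, the change from B3LYP-D3(BJ)/def2-SVP to M06-2X/6-31G(d)//B3LYP-D3(BJ)/def2-SVP raises the barrier, counted from the reactant at its lowest located minimum, by 8.9 kcal/mol.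

One level remains, M06-2X/6-311+G(d,p), with another basis set. Its single point gives a barrier that comes to 40.2 kcal/mol above the reactant at its lowest located minimum, in electronic energy at M06-2X/6-311+G(d,p)//B3LYP-D3(BJ)/def2-SVP in the gas phase. For the two sides there is a 15.2 kcal/mol reaction energy between the separate, relaxed molecules of the two sides, in electronic energy at M06-2X/6-311+G(d,p)//B3LYP-D3(BJ)/def2-SVP in the gas phase. The last shift to ask for is this one: in electronic energy in the gas phase, the change from B3LYP-D3(BJ)/def2-SVP to M06-2X/6-311+G(d,p)//B3LYP-D3(BJ)/def2-SVP raises the barrier, counted from the reactant at its lowest located minimum, by 5.9 kcal/mol.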